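`CCO/[C:9]([C:6](CC)=[O:3])=[C:5](\C)[O:2][C:8](C)=O>>CCO/[C:9](=[C:6](\CC)[O:3][C:8](C)=O)[C:5](C)=[O:2]`

`CC[C:6](=[O:3])/[C:9](c1ccoc1)=[C:5](/C)[O:2][C:8](C)=O>>CC/[C:6]([O:3][C:8](C)=O)=[C:9](\c1ccoc1)[C:5](C)=[O:2]`

Each of the two reactions drawn here, read from left to right, is a 1,5-shift of an acyl group between the two oxygens of an enol ester of a 1,3-dicarbonyl compound.

The single change between the two structures is the group on C9: the ethoxy member carries an ethoxy group there, bound through its oxygen, and the 3-furyl member carries a furan ring, bound through a ring carbon. In both reactants C9 is doubly bonded to C5 and singly bonded to C6. C6 is a ketone carbon, bearing an ethyl group and the oxygen O3. C5 bears a methyl group and the oxygen O2, and O2 carries an acetyl group whose carbonyl carbon is C8.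

In both reactions the acetyl group changes its oxygen: O3-C8 forms and O2-C8 breaks. In the drawing, C5-O2 rises to a double bond and O3-C6 drops to a single bond, while C6-C9 rises to a double bond and C9-C5 drops to a single bond.

The varied group stands on C9, an atom that belongs to neither O3-C8 nor O2-C8. C9 lies two bonds from O2 and two bonds from O3, and it is an end of both C6-C9 and C9-C5.

The products are again enol acetates. O3 carries the acetyl group, C6 is the enol carbon with its ethyl group, and C5 is now the carbonyl carbon of a methyl ketone attached to C9. The ethoxy member's product keeps the ethoxy group on C9, and the 3-furyl member's product keeps the furan ring there.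

The barriers are given in electronic energy, in the gas phase; a barrier means, for both members, the height above the reactant at its lowest located minimum; each structure is the one optimised at B3LYP-D3(BJ)/def2-SVP, whatever the level of its energy; a gap is called only where it is larger than 1.0 kcal/mol. At B3LYP-D3(BJ)/def2-SVP one finds a barrier of 14.0 kcal/mol for the ethoxy member and of 12.2 kcal/mol for the 3-furyl member: the 3-furyl member has the lower barrier, by 1.8 kcal/mol. The ethoxy member's barrier stands at 16.4 kcal/mol and the 3-furyl member's at 13.7 kcal/mol at ωB97M-V/def2-TZVP; the gap is 2.7 kcal/mol, and the lower barrier is the 3-furyl member's. The barriers move by +2.4 kcal/mol for the ethoxy member and by +1.5 kcal/mol for the 3-furyl member between B3LYP-D3(BJ)/def2-SVP and ωB97M-V/def2-TZVP; with its sign, as the 3-furyl member's barrier less the ethoxy member's, the gap reads -1.8 kcal/mol and then -2.7 kcal/mol: a move of 0.9 kcal/mol. Taking the counted pairs of the class together, 311 pairs of 235 reactions, the median size of a barrier's move is 1.9 kcal/mol, that of a gap's move 0.4 kcal/mol; 0.8 kcal/mol or less is the move of eight gaps in ten; the order that is called at B3LYP-D3(BJ)/def2-SVP, in 175 pairs, stands at ωB97M-V/def2-TZVP in 146, is turned round in none and is too close to call in 29; this pair is among those counted. If a further pair of this class is in question, the gap at ωB97M-V/def2-TZVP is usually found within 0.8 kcal/mol of the gap at B3LYP-D3(BJ)/def2-SVP; against a gap's 0.4 kcal/mol, a barrier's own median move is 1.9 kcal/mol: twice as much or more; what is counted is what the change of level does to a pair's gap, not the error of either level. For this pair the gap's move is 0.9 kcal/mol: beyond the 0.8 kcal/mol that covers eight cases of ten; the 3-furyl member has the lower barrier at B3LYP-D3(BJ)/def2-SVP and at ωB97M-V/def2-TZVP alike: the order holds.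

How often such an estimate holds was counted on some computed cases of the class; for further cases it may hold less often.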